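`CCOC(=O)[C@H]1[C@H](C)[C@@H:9]2[CH:6]=[N:2][C@@:8]1(C)[N:1]=[N:5]2`

A methyl group sits on C8, which is also bonded to N1, N2 and the ring carbon bearing the ethyl ester group. C9 carries a hydrogen and is bonded to N5, C6 and the ring carbon bearing the second methyl group. The reaction as drawn is `CCOC(=O)[C@H]1[C@H](C)[C@@H:9]2[CH:6]=[N:2][C@@:8]1(C)[N:1]=[N:5]2>>CCOC(=O)[C@H]1[C@H](C)[CH:9]=[CH:6][N:2]=[C:8]1C.[N:5]#[N:1]`. As drawn, from left to right, this step is a retro-Diels-Alder loss of dinitrogen from the bridged adduct of an azine and an alkene or allene. In the reactant, C8 and C9 are joined by three bridges of two atoms each: N1 and N5, N2 and C6, and the two saturated carbons with the ester and methyl groups. Two bonds break, C8-N1 and N5-C9, and N1 and N5 leave as dinitrogen. Besides dinitrogen, `CCOC(=O)[C@@H]1[C:8](C)=[N:2][CH:6]=[CH:9][C@H]1C` forms, a ring of six atoms with one nitrogen. In it C8-N2 and C9-C6 rise to double bonds, and C6-N2 drops to a single bond; in the dinitrogen, N1-N5 rises to a triple bond.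

The forecaster expected a higher barrier than for a loss of dinitrogen that yields an arene, since the ring left behind would be no arene. The forecaster reasoned that the methyl group and the neighbouring N2 would help C8 carry radical or cationic character better than C9. It concluded that C8-N1 would lengthen ahead of N5-C9. The path should run in one stage through a single transition state with no intermediate. N5-C9 should complete its rupture beyond that transition state. The transition state should be central, since both bonds would have to stretch before dinitrogen could depart.

Unless something else is named, barriers are counted from the minimum at the reactant end of the path and given in electronic energy, in the gas phase, at B3LYP-D3(BJ)/def2-SVP. Throughout, by bond order is meant the Wiberg bond order in the IAO basis. Along the path, the atoms to watch are C8, N1, N5 and C9. At 1% of the stretch of the path in which the bonds change, the electronic energy at B3LYP-D3(BJ)/def2-SVP in the gas phase is 1.5 kcal/mol above the minimum at the reactant end of the path, with C8-N1 at 1.58 Å (bond order 0.86), N5-C9 at 1.57 Å (0.88).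

Where on the path does the transition state lie? The transition state comes at 26% of the stretch of the path in which the bonds change. The blind forecast that the transition state would be central does not hold: judged by how far the bond changes have come at the transition state, 38% on average (under 40% early, over 60% late), the transition state is early; the per cent of the stretch says where it lies on the way, which is another measure.

How high is the climb to it? The calculation gives a 10.4 kcal/mol barrier in electronic energy above the minimum at the reactant end of the path at ωB97M-V/def2-TZVP//B3LYP-D3(BJ)/def2-SVP in the gas phase, beside a 6.9 kcal/mol barrier in electronic energy above the minimum at the reactant end of the path at B3LYP-D3(BJ)/def2-SVP in the gas phase. The blind forecast of 29.0 kcal/mol for the barrier in electronic energy above the minimum at the reactant end of the path at B3LYP-D3(BJ)/def2-SVP in the gas phase was 22.1 kcal/mol too high.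

Do C8-N1 and N5-C9 change together or one after the other? The blind forecast that C8-N1 would change before N5-C9 along the path does not hold: along the path N5-C9 and C8-N1 change together. C8-N1 is half changed at 33% of the stretch of the path in which the bonds change, and N5-C9 is half changed at 33% of that stretch. At the transition state, N5-C9 and C8-N1 are about equally far along. As for the number of stages, the blind forecast that the path would run in one stage holds: along the path the bonds change in one stage.

Next in view stand N1 and N5 with their former partners C8 and C9. At 98% of the stretch of the path in which the bonds change, the electronic energy at B3LYP-D3(BJ)/def2-SVP in the gas phase is 22.5 kcal/mol below the minimum at the reactant end of the path, with C8-N1 at 2.48 Å (bond order 0.05), N5-C9 at 2.54 Å (0.05). At 98% of that stretch the path is not yet at its end: the energy there lies 12.9 kcal/mol above the minimum at the product end of the path. The calculation assigns the step a reaction energy that comes to -35.4 kcal/mol in electronic energy between the minima at the two ends of the path at B3LYP-D3(BJ)/def2-SVP in the gas phase.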